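Bonds made and broken, by atom label, read off the drawing: `CO[c:1]1[cH:2][cH:3]oc(=O)[cH:5]1.CS[C:7]#[C:9]C>>CO[C:1]1=[CH:2][C@@H:3]2OC(=O)[C@H:5]1[C:9](C)=[C:7]2SC`. The step drawn here, read from left to right, is a Diels-Alder reaction of a 2-pyrone with an alkyne.

Two bonds form: C5-C9 and C3-C7. None breaks outright, and the remaining four changes are changes of bond order. C1-C2 rises to a double bond. C5-C1 drops to a single bond. C2-C3 drops to a single bond. C9-C7 drops from a triple to a double bond.

Now the partners. The pyrone `CO[c:1]1[cH:2][cH:3]oc(=O)[cH:5]1` is a six-membered ring of five carbons and one oxygen. Written with localised bonds, it has its ring double bonds at C5-C1 and C2-C3, and C1-C2 is the single bond joining them. C1 bears a methoxy group, while C2, C3 and C5 each bear one hydrogen. The ring oxygen stands on C3, and the carbonyl carbon joins that oxygen to C5. C3 and C5 are the two ring atoms that take up the new bonds, with two ring atoms separating them on either path round the ring.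

The alkyne `C[C:9]#[C:7]SC` has a methylthio group on C7 and a methyl group on C9. As drawn, the methyl-bearing end goes to C5, next to the carbonyl carbon, and the methylthio-bearing end goes to C3, next to the ring oxygen.

What is new in the product `CO[C:1]1=[CH:2][C@@H:3]2OC(=O)[C@H:5]1[C:9](C)=[C:7]2SC` is a six-membered carbon ring through C1, C2, C3, C7, C9 and C5, bridged across C3 and C5 by the intact ester group. C3 and C5 each keep their hydrogen and are now saturated stereocentres.

Both barriers count from the separated molecules, at B3LYP-D3(BJ)/def2-SVP, with geometries and harmonic frequencies of that level, as ideal gases at 298.15 K and 1 atm each; in this class two molecules meet at the saddle point. A Gibbs free energy of activation adds to the electronic barrier the changes in zero-point energy, thermal enthalpy and, times minus the temperature, entropy. 20.9 kcal/mol in electronic energy, 35.5 kcal/mol in free energy: a correction of +14.6 kcal/mol. The entropy term alone comes to +14.3 kcal/mol: at the saddle point two molecules move as one unit, and free motion has turned into vibration. 157 reactions counted for the class: a median correction of +13.5 kcal/mol, four in five between +12.4 kcal/mol and +14.8 kcal/mol; here it lies inside that range. Among these reactions a correction of +13.5 kcal/mol brought the electronic barrier to the one in free energy, within a margin of 1.3 kcal/mol, in at least four cases in five. This reaction's own sum, 34.4 kcal/mol, misses the computed 35.5 kcal/mol by 1.1 kcal/mol: inside the margin.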